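Let us put the reactant `O=C1[C@@H]2[CH2:8][C@:5]2([CH3:4])[O:7]1` on the board and read what sits around the reacting atoms. C5 is a quaternary carbon. It carries the methyl carbon C4, it is bonded to the ring oxygen O7 of a four-membered lactone, and it shares a cyclopropane with the methylene C8 and the carbon next to the carbonyl group. The product is `O=C1[C@H]([CH2:8][CH3:4])[C-:5]=[O+:7]1`. There C4 sits on C8 as the end of an ethyl group, and C5 is drawn with two neighbours only, a formal negative charge, and a double bond to a formally positive O7.

So three bonds change between the two drawings. C4-C8 forms. C4-C5 breaks. C5-C8 breaks, which opens the cyclopropane. The three reacting atoms C4, C5 and C8 make a three-membered ring at the saddle point, with the methyl carbon bridging the other two.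

What would one expect from the structures alone? The forecaster reasoned that a methyl group is a poor migrating group, since it has no pi electrons with which to bridge. It reasoned that C4-C5 would therefore have to stretch considerably before C4 got much hold on C8. So the forecaster expected the breaking bond to be further along than the forming one, and it expected both distances to be long at the saddle point. The forecaster also thought that opening the small ring should help, but that making a divalent carbon supported only by an oxygen lone pair would cost much more. On those grounds it expected a very demanding step.

Now the geometry of the triangle. The calculation gives 1.97 Å for C4-C8 and 1.92 Å for C4-C5 and 1.96 Å for C5-C8 at the transition state. For the new bond, the forecast of 2.05 Å for C4-C8 came out 0.08 Å too long, which counts as a hit. For the bond to the migrating methyl, the forecast of 2.10 Å for C4-C5 came out 0.18 Å too long.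

Distances alone leave open how far each bond has come, and for that we turn to bond orders: bond orders are Wiberg bond orders in the IAO basis and charges are IAO charges, at B3LYP-D3(BJ)/def2-SVP on the data set's geometries. The calculation finds that C4-C8 has made 49% of its change in bond order at the transition state, and that C4-C5 has made 49% of its change in bond order. On which of these two is further along: the blind forecast that C4-C5 would be further along than C4-C8 at the transition state does not hold: at the transition state, C4-C5 and C4-C8 are about equally far along. For the cyclopropane bond, C5-C8 has made 58% of its change in bond order at the transition state. Averaged over the triangle, the three forming and breaking bonds have made 52% of their change in bond order on average, and the saddle point is central.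

What happens at C5 itself, the atom that keeps only two neighbours? The calculation gives 0.24 e on C5 in the reactant as the data set optimised it and 0.01 e on C5 at the transition state. Its link to the oxygen shows a C5-O7 bond order of 1.03.

Only now do we ask how high the saddle point stands. A word on conventions: barriers are counted from the reactant as the data set optimised it; unless something else is named they are given in electronic energy, in the gas phase, at B97-D3/def2-mSVP. The energies at B97-D3/def2-mSVP are those of the data set of Grambow, Pattanaik and Green; the set checked that the motion of the imaginary mode fits the bonds that change and reports no path followed down from the saddle point; bond orders, charges and any energy named at B3LYP-D3(BJ)/def2-SVP are ours, on the data set's geometries. The calculation gives an 84.8 kcal/mol barrier in electronic energy at B97-D3/def2-mSVP in the gas phase (above the reactant as the data set optimised it). On that number, the blind forecast of 62.0 kcal/mol for the barrier in electronic energy at B97-D3/def2-mSVP in the gas phase (above the reactant as the data set optimised it) came out 22.8 kcal/mol too low. How do the two sides compare? The calculation gives a reaction energy of 38.4 kcal/mol in electronic energy at B97-D3/def2-mSVP in the gas phase (between the two sides as the data set optimised them). For the way back, from the ring-opened product to the bicyclic lactone, that leaves a reverse barrier of 46.4 kcal/mol in electronic energy at B97-D3/def2-mSVP in the gas phase (above the product as the data set optimised it).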